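Step to work through: `C[C:7](C)([C:4]#[CH:9])[O:6][S@@:8](=O)c1ccncc1>>C[C:7](C)=[C:4]=[CH:9][S:8](=O)(c1ccncc1)=[O:6]`. C7 carries two methyl groups and is bonded to C4 of the alkyne, whose terminal carbon is C9. O6 links C7 to S8, and S8 also holds a second oxygen and a pyridine ring. The step drawn here, read from left to right, is a [2,3] rearrangement of a propargyl sulfinate to an allenyl sulfone. As drawn, C9-S8 forms and C7-O6 breaks. C4-C7 rises to a double bond, O6-S8 rises to a double bond, and C9-C4 drops from triple to double. Charges are IAO charges and bond orders are Wiberg bond orders in the IAO basis, at B3LYP-D3(BJ)/def2-SVP.

Open questions: how close is S8 to C9 at the saddle point, and how much of C7-O6 remains there? Which of these two bonds moves first? Where does the charge go as O6 pulls away from C7? How high is the barrier, and where does the step end?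

At the transition state the reacting atoms form a ring of five atoms: C9, C4, C7, O6 and S8. The saddle point has a single imaginary frequency of 316i cm-1. Its two key distances are C9-S8 at 2.40 Å and C7-O6 at 1.95 Å at the transition state. For comparison, the path has a C7-O6 distance of 1.45 Å at the reactant end of the path and a C9-S8 distance of 1.80 Å at the product end of the path. The optimised structure has C9-S8 with a bond order of 0.26 at the transition state and C7-O6 with a bond order of 0.40. In terms of progress, C9-S8 stands at 34% of its change in bond order, and C7-O6 stands at 55% of its change in bond order. As for the sequence, along the path C7-O6 changes before C9-S8. Placing the saddle point on the path, this is a central transition state, and the path has a single stage.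

Now the charge. Does C7 pick up positive charge as O6 pulls away? The calculation has a charge of 0.23 e on C7 at the reactant end of the path and a charge of 0.21 e on C7 at the transition state. Then O6: the oxygen shows a charge of -0.57 e on O6 at the reactant end of the path and a charge of -0.74 e on O6 at the transition state. Sulfur is the remaining atom to check, with a charge of 1.24 e on S8 at the reactant end of the path and a charge of 1.47 e on S8 at the transition state.

On to the energies. What follows is electronic energy at ωB97M-V/def2-TZVP on geometries from B3LYP-D3(BJ)/def2-SVP in the gas phase, with each barrier counted from the minimum at the reactant end of the path, wherever nothing else is named. The climb comes out as a 30.4 kcal/mol barrier at ωB97M-V/def2-TZVP//B3LYP-D3(BJ)/def2-SVP in the gas phase, in electronic energy, above the minimum at the reactant end of the path. The step ends at a reaction energy of -13.0 kcal/mol at ωB97M-V/def2-TZVP//B3LYP-D3(BJ)/def2-SVP in the gas phase, in electronic energy, between the minima at the two ends of the path.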